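Two bonds have to be made in `Cl[C:6]#[N+:1][O-:5].CC[C:3](C(F)F)=[O:7]>>CC[C@@:3]1(C(F)F)[O:5][N:1]=[C:6](Cl)[O:7]1`: C6-O7 and O5-C3. Nothing in the drawing comes apart completely: C6-N1 goes from a triple bond to a double bond, and O7-C3 drops to a single bond. Reading the two sides across, the oxygen O5 ends up on the carbonyl carbon C3, and the carbonyl oxygen O7 ends up on C6, the carbon that carries the chlorine. N1 stays between O5 and C6, so the product is a ring of five atoms: C3, O5, N1, C6 and O7. The formal plus on N1 and the formal minus on O5 are gone from the product, while C3 keeps its ethyl group and its difluoromethyl group. The step drawn here, read from left to right, is a 1,3-dipolar cycloaddition of a nitrile oxide to a carbonyl group.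

At the saddle point, the five reacting atoms form a ring. That saddle point and the minima on both sides were optimised at B3LYP-D3(BJ)/def2-SVP. Every other level here is a single point on those same structures. As a chemist thinking of making this ring, I put three questions to the calculation. How high is the barrier? How far does that number differ from level to level? And what is the reaction energy at each level?

Unless something else is named, barriers are counted from the separated molecules and given in electronic energy, in the gas phase, at B3LYP-D3(BJ)/def2-SVP. Begin with the shifts: set against B3LYP-D3(BJ)/def2-SVP, B3LYP/6-31G(d)//B3LYP-D3(BJ)/def2-SVP raises the barrier, counted from the separated molecules, by 4.2 kcal/mol; both barriers are in electronic energy in the gas phase. The remaining level, on those same structures, comes next: set against B3LYP-D3(BJ)/def2-SVP, M06-2X/6-311+G(d,p)//B3LYP-D3(BJ)/def2-SVP raises the barrier, counted from the separated molecules, by 3.5 kcal/mol; both barriers are in electronic energy in the gas phase. With the shifts in hand, here are the barriers themselves: one set of structures, the saddle point and the minima on both sides as optimised at B3LYP-D3(BJ)/def2-SVP, gives a barrier in electronic energy above the separated molecules in the gas phase of 5.3 kcal/mol at B3LYP-D3(BJ)/def2-SVP, 9.5 kcal/mol at B3LYP/6-31G(d) and 8.8 kcal/mol at M06-2X/6-311+G(d,p).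

Now the far end of the path, the finished ring set against the two starting molecules. At the level of the geometry, the step carries a -41.4 kcal/mol reaction energy at B3LYP-D3(BJ)/def2-SVP in the gas phase, in electronic energy, between the separate, relaxed molecules of the two sides. The next single point gives a -40.8 kcal/mol reaction energy at B3LYP/6-31G(d)//B3LYP-D3(BJ)/def2-SVP in the gas phase, in electronic energy, between the separate, relaxed molecules of the two sides. The remaining one gives a -49.1 kcal/mol reaction energy at M06-2X/6-311+G(d,p)//B3LYP-D3(BJ)/def2-SVP in the gas phase, in electronic energy, between the separate, relaxed molecules of the two sides.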